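Notes to self on the cycloaddition of `CC(=O)[N-:5][N+:8](C)=[CH2:7]` with `C/[CH:9]=[CH:2]/C=O`, giving `CC(=O)[N:5]1[N:8](C)[CH2:7][C@@H:2](C=O)[C@@H:9]1C`.

Start with what sits where. In the first partner, N5 carries the formal negative charge and is bonded to an acetyl group on one side and to N8 on the other. N8 carries the formal positive charge, a methyl group, and the double bond to C7, which is a plain methylene end. So the reacting chain is N5, N8, C7, with the charges on neighbouring nitrogens. In the second partner, C9 bears a methyl group and C2 bears the aldehyde group; the two are joined by a trans double bond.

Now the product. N5 is bonded to C9 and C7 is bonded to C2, so a ring closes. Counting round it gives N5, N8, C7, C2, C9: a five-membered ring as drawn. The acetyl group stays on N5, the methyl on N8, the aldehyde on C2 and the methyl on C9. The formal charges are gone.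

Bond bookkeeping: C7-C2 forms and N5-C9 forms. C7-N8 drops to a single bond, and C2-C9 drops to a single bond. The calculated saddle point has the exo shape, with the enal s-trans.

Questions to carry along the path. How high is the barrier? Where on the path does the transition state lie? Do the two new bonds change together or one after the other? How long are the two new bonds at either end of the stretch in which the bonds change?

Conventions, so I do not mix things up later: barriers are counted from the complex of the two partners; unless something else is named they are given in electronic energy, in the gas phase, at B3LYP-D3(BJ)/def2-SVP. Also, bond orders are Wiberg bond orders in the IAO basis and charges are IAO charges.

Reactant end. The things to look at are the two gaps, from the methylene carbon to the aldehyde-bearing carbon and from the anionic nitrogen to the methyl-bearing carbon. In the calculation, 2% into the stretch of the path in which the bonds change, the electronic energy at B3LYP-D3(BJ)/def2-SVP in the gas phase stands at 5.0 kcal/mol above the complex of the two partners; C7-C2 is 2.93 Å long (bond order 0.04), N5-C9 is 2.63 Å long (0.07).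

Next, the top of the profile. For the climb the calculation gives a barrier of 11.1 kcal/mol in electronic energy above the complex of the two partners at B3LYP-D3(BJ)/def2-SVP in the gas phase. A single-point refinement on the same geometry yields a barrier of 14.1 kcal/mol in electronic energy above the complex of the two partners at ωB97M-V/def2-TZVP//B3LYP-D3(BJ)/def2-SVP in the gas phase. As for its place, the transition state lies at 49% of the stretch of the path in which the bonds change. By that measure, judged by how far the bond changes have come, the transition state is early.

Then the sequence question. For the carbon-carbon bond, C7-C2 reaches half of its change at 63% of the stretch of the path in which the bonds change. For the nitrogen-carbon bond, N5-C9 reaches half of its change at 59% of that stretch. The computed verdict on the pair: along the path N5-C9 and C7-C2 change together. On the overall form, the path runs in one stage.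

Product end. Look at the same two contacts again, now as ring bonds, and at where the energy stands relative to the complex. Here 98% into the stretch of the path in which the bonds change, the electronic energy at B3LYP-D3(BJ)/def2-SVP in the gas phase stands at 21.4 kcal/mol below the complex of the two partners; C7-C2 is 1.63 Å long (bond order 0.90), N5-C9 is 1.60 Å long (0.89).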